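Question: for `C[S@@:2](=[O:7])[C@:4](C)(CCCC#N)[CH3:9]>>C[S:2][OH:7].C[C:4](CCCC#N)=[CH2:9]`, which bonds change, how far has each come at the transition state, and how high is the barrier?

Answer: S2 bears a methyl group and the oxygen O7, and it is bonded to C4. C4 is a quaternary carbon: it carries S2, a methyl group, the chain that ends in the cyano group, and C9, a primary carbon that bears H9. As drawn, from left to right, this step is a sulfoxide syn elimination.

The drawn structures fix what has to change. H9-O7 forms, while H9-C9 and C4-S2 break. C9-C4 rises to a double bond, and S2-O7 drops to a single bond. The two products are `C[S:2][OH:7]`, in which S2 keeps its methyl group and O7, and `C=C(C)CCCC#N`, which keeps the chain with the cyano group.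

The forecaster argued that a primary carbon should give H9-C9 no electronic assistance. It reasoned that the tertiary carbon C4 should weaken C4-S2. It expected considerable stretching of C4-S2 at the transition state. H9-C9 should be stretched there as well. The forecaster concluded that C4-S2 should be further along than H9-C9 at the transition state. The forecaster judged that the tertiary substitution at C4 should bring the barrier toward the low end of its range.

What are the starting distances? The reactant has an H9-C9 distance of 1.10 Å at the reactant end of the path and a C4-S2 distance of 1.91 Å. The optimised saddle point has 1.30 Å for H9-O7 and 1.32 Å for H9-C9 and 2.50 Å for C4-S2 at the transition state. As to the carbon-hydrogen distance, the forecast of 1.35 Å for H9-C9 turned out 0.03 Å too long, which counts as a hit. The forecast of 2.35 Å for C4-S2 turned out 0.15 Å too short, which counts as a hit.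

How far has each bond come? Here by bond order is meant the Wiberg bond order in the IAO basis, by charge the IAO charge, at B3LYP-D3(BJ)/def2-SVP. H9-C9 and H9-O7 are about equally far along at the transition state, and along the path H9-C9 and H9-O7 change together. In numbers, H9-O7 has made 47% of its change in bond order at the transition state, and H9-C9 has made 49% of its change in bond order. For the sulfur end, C4-S2 has made 56% of its change in bond order. The bond order of H9-C9 at the transition state, 0.50, is larger than that of C4-S2, 0.35. The blind forecast that C4-S2 would be further along than H9-C9 at the transition state has the numbers leaning in its favour: they put C4-S2 ahead, though not by enough on every measure for a firm call. Between the two carbons of the alkene, the saddle point shows C9-C4 with a bond order of 1.34 at the transition state.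

Where does the transition state lie between reactant and products? The saddle point is central, and on average the three forming and breaking bonds stand at 51% of their change in bond order at the transition state. Along the path the bonds change in one stage.

What happens to the charge on the sulfur and oxygen atoms? The reactant has S2 with a charge of 1.00 e at the reactant end of the path and O7 with a charge of -0.88 e. The saddle point has S2 with a charge of 0.59 e at the transition state and O7 with a charge of -0.70 e.

How high is the barrier, and where does the step end? For the energies, the level is ωB97M-V/def2-TZVP//B3LYP-D3(BJ)/def2-SVP in the gas phase, the energies are given in enthalpy and a barrier is counted from the minimum at the reactant end of the path, unless something else is named. The calculation gives a 30.6 kcal/mol barrier at ωB97M-V/def2-TZVP//B3LYP-D3(BJ)/def2-SVP in the gas phase, in enthalpy, above the minimum at the reactant end of the path. The blind forecast of 27.0 kcal/mol for the barrier in enthalpy above the minimum at the reactant end of the path at ωB97M-V/def2-TZVP//B3LYP-D3(BJ)/def2-SVP in the gas phase turned out 3.6 kcal/mol too low. The step ends at a reaction energy of 10.9 kcal/mol at ωB97M-V/def2-TZVP//B3LYP-D3(BJ)/def2-SVP in the gas phase, in enthalpy, between the minima at the two ends of the path.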